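`COc1ccc(/[CH:6]=[CH:9]\[CH2:5][O:2][CH:8]=[CH2:3])cc1`

Ring of the reacting atoms at the saddle point: six atoms, C3, C8, O2, C5, C9 and C6, in the step `COc1ccc(/[CH:6]=[CH:9]\[CH2:5][O:2][CH:8]=[CH2:3])cc1>>COc1ccc([C@@H:6]([CH2:3][CH:8]=[O:2])[CH:9]=[CH2:5])cc1`. Reading the left side atom by atom: C3 and C8 are the vinyl group on O2, O2 is joined to the methylene C5, C5 is joined to C9, and C9 is double-bonded to C6, which carries the methoxyphenyl ring. On the right side, C3-C6 is a new bond and O2-C5 is lost. C8-O2 rises to a double bond, and so does C5-C9. C3-C8 drops to a single bond, and so does C9-C6.

The step drawn here, read from left to right, is a Claisen-type [3,3]-sigmatropic rearrangement of an allyl vinyl or allyl aryl ether, sulfide or amine.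

The geometries come from B3LYP-D3(BJ)/def2-SVP: the saddle point and the minima on both sides were optimised there, and the shape word for the saddle point is boat. Every other level in these notes is a single point on those geometries.

Questions to settle for this one saddle point: how high is the barrier at each level? What is the reaction energy at each? Which way does each shift go, and by how much?

Convention for these notes: unless something else is named, an energy here is an electronic energy at B3LYP-D3(BJ)/def2-SVP in the gas phase and a barrier is counted from the reactant at its lowest located minimum. For the climb to the saddle point, the calculation gives a 33.3 kcal/mol barrier above the reactant at its lowest located minimum, in electronic energy at B3LYP-D3(BJ)/def2-SVP in the gas phase. Between the two ends of the step lies a -12.0 kcal/mol reaction energy between the reactant and the product, each at its lowest located minimum, in electronic energy at B3LYP-D3(BJ)/def2-SVP in the gas phase.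

Now a different level, M06-2X/6-311+G(d,p), taken as a single point. Here the climb comes out as a 40.9 kcal/mol barrier above the reactant at its lowest located minimum, in electronic energy at M06-2X/6-311+G(d,p)//B3LYP-D3(BJ)/def2-SVP in the gas phase. The two ends of the step are separated by a -13.3 kcal/mol reaction energy between the reactant and the product, each at its lowest located minimum, in electronic energy at M06-2X/6-311+G(d,p)//B3LYP-D3(BJ)/def2-SVP in the gas phase. As for the shift, in electronic energy in the gas phase, the change from B3LYP-D3(BJ)/def2-SVP to M06-2X/6-311+G(d,p)//B3LYP-D3(BJ)/def2-SVP raises the barrier, counted from the reactant at its lowest located minimum, by 7.6 kcal/mol.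

The remaining level swaps the basis set: M06-2X/def2-TZVP. Its single points place the saddle point at a 41.8 kcal/mol barrier above the reactant at its lowest located minimum, in electronic energy at M06-2X/def2-TZVP//B3LYP-D3(BJ)/def2-SVP in the gas phase. The step as a whole carries a -11.7 kcal/mol reaction energy between the reactant and the product, each at its lowest located minimum, in electronic energy at M06-2X/def2-TZVP//B3LYP-D3(BJ)/def2-SVP in the gas phase. And for this shift, in electronic energy in the gas phase, the change from B3LYP-D3(BJ)/def2-SVP to M06-2X/def2-TZVP//B3LYP-D3(BJ)/def2-SVP raises the barrier, counted from the reactant at its lowest located minimum, by 8.5 kcal/mol.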